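`CC(=O)/[CH:2]=[N+:4](\C)[CH2-:6].CN(C)[CH:3]=[CH2:7]`

Note to self: read the structures before touching any energy. In the first reactant the acetyl group sits on C2, a methyl group sits on N4, and N4 carries the formal positive charge. C6 is a bare methylene end with the formal negative charge. In the second reactant the dimethylamino group sits on C3, and C7 is the unsubstituted methylene end. As drawn: `CC(=O)/[CH:2]=[N+:4](\C)[CH2-:6].CN(C)[CH:3]=[CH2:7]>>CC(=O)[C@@H:2]1[N:4](C)[CH2:6][C@H:3](N(C)C)[CH2:7]1`.

As drawn, from left to right, this step is a 1,3-dipolar cycloaddition of an azomethine ylide to an alkene.

The drawing has C2-C7 and C6-C3 as the two new bonds. The product holds a five-membered ring with one nitrogen in it. The transition state on this path is endo, with the acetyl carbonyl group s-cis to the reacting C2-N4 double bond.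

From the structures one would expect the acetyl group on C2 to pull electron density out of the ylide. The dimethylamino group on C3 should push density onto C7. The forecaster concluded that this match of polarity would make the addition facile. For the energy of the whole step, the forecaster pictured two pi bonds becoming two sigma bonds in the new ring. The forecaster thought that losing the delocalization of the ylide would temper that gain. The forecaster concluded that the step would still run downhill.

Now the barrier itself: the level is ωB97M-V/def2-TZVP//B3LYP-D3(BJ)/def2-SVP in the gas phase, the energies are given in electronic energy and a barrier is counted from the separated molecules, unless something else is named. For this saddle point the calculation gives a barrier of 11.1 kcal/mol at ωB97M-V/def2-TZVP//B3LYP-D3(BJ)/def2-SVP in the gas phase, in electronic energy, above the separated molecules. The blind forecast of 9.0 kcal/mol for the barrier in electronic energy above the separated molecules at ωB97M-V/def2-TZVP//B3LYP-D3(BJ)/def2-SVP in the gas phase lies 2.1 kcal/mol under the calculated value.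

Next question: where does the count start? The second possible zero gives a barrier of 16.4 kcal/mol at ωB97M-V/def2-TZVP//B3LYP-D3(BJ)/def2-SVP in the gas phase, in electronic energy, above the complex of the two partners. The same two zeros can also be set side by side at the level of the geometries. Counted from the complex of the two partners the barrier in electronic energy at B3LYP-D3(BJ)/def2-SVP in the gas phase is 7.3 kcal/mol higher than counted from the separated molecules. The depth of the complex is no sharp number here: in a double-zeta basis close partners borrow each other's basis functions, and that lowers both the complex and the transition state by a few kcal/mol against the separated molecules.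

Now keep the geometries and swap the single-point method. On the geometries optimised at B3LYP-D3(BJ)/def2-SVP, the saddle point's and those of the minima on both sides, the barrier in electronic energy above the separated molecules in the gas phase comes to 7.0 kcal/mol at B3LYP-D3(BJ)/def2-SVP, 12.1 kcal/mol at M06-2X/def2-TZVP, 5.4 kcal/mol at PBE0-D3(BJ)/def2-SVP, 8.5 kcal/mol at PBE0-D3(BJ)/def2-TZVP and 11.1 kcal/mol at ωB97M-V/def2-TZVP. Shift by shift, set against B3LYP-D3(BJ)/def2-SVP, PBE0-D3(BJ)/def2-SVP//B3LYP-D3(BJ)/def2-SVP lowers the barrier, counted from the separated molecules, by 1.6 kcal/mol; both barriers are in electronic energy in the gas phase. Next, set against B3LYP-D3(BJ)/def2-SVP, PBE0-D3(BJ)/def2-TZVP//B3LYP-D3(BJ)/def2-SVP raises the barrier, counted from the separated molecules, by 1.5 kcal/mol; both barriers are in electronic energy in the gas phase. Third, set against B3LYP-D3(BJ)/def2-SVP, M06-2X/def2-TZVP//B3LYP-D3(BJ)/def2-SVP raises the barrier, counted from the separated molecules, by 5.1 kcal/mol; both barriers are in electronic energy in the gas phase.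

The continuum media come last, with two models for each of two solvents. At B3LYP-D3(BJ)/def2-SVP, in electronic energy, a conductor-like polarizable continuum model of toluene in place of the gas phase raises the barrier, counted from the separated molecules, by 1.9 kcal/mol. Then, at B3LYP-D3(BJ)/def2-SVP, in electronic energy, the SMD (solvation model based on density) continuum model of toluene in place of the gas phase raises the barrier, counted from the separated molecules, by 2.1 kcal/mol. For the other solvent, at B3LYP-D3(BJ)/def2-SVP, in electronic energy, a conductor-like polarizable continuum model of acetonitrile in place of the gas phase raises the barrier, counted from the separated molecules, by 3.5 kcal/mol. And finally, at B3LYP-D3(BJ)/def2-SVP, in electronic energy, the SMD (solvation model based on density) continuum model of acetonitrile in place of the gas phase raises the barrier, counted from the separated molecules, by 3.4 kcal/mol.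

The path ends at the ring `CC(=O)[C@H]1C[C@@H](N(C)C)CN1C`. The step comes with a -55.4 kcal/mol reaction energy at ωB97M-V/def2-TZVP//B3LYP-D3(BJ)/def2-SVP in the gas phase, in electronic energy, between the separate, relaxed molecules of the two sides. The blind forecast of -45.0 kcal/mol for the reaction energy in electronic energy between the separate, relaxed molecules of the two sides at ωB97M-V/def2-TZVP//B3LYP-D3(BJ)/def2-SVP in the gas phase lies 10.4 kcal/mol over the calculated value. The path itself has a -48.3 kcal/mol reaction energy at ωB97M-V/def2-TZVP//B3LYP-D3(BJ)/def2-SVP in the gas phase, in electronic energy, between the minima at the two ends of the path. It also carries a -38.1 kcal/mol reaction energy at B3LYP-D3(BJ)/def2-SVP in the gas phase, in electronic energy, between the minima at the two ends of the path.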